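The forecaster could see the structures, the bonds that change, the level, the medium and what was asked, and it could see no number of the calculation. This discussion concerns that one step alone. The reaction as drawn is `O=[c:8]1[o:1][c:2](-c2ccccc2)[n:5][n:7]1-c1ccc(Br)cc1>>O=[C:8]=[O:1].Brc1ccc([N-:7][N+:5]#[C:2]c2ccccc2)cc1`. As drawn, from left to right, this step is a loss of carbon dioxide from a 1,3,4-oxadiazol-2(3H)-one to a nitrile imine.

The reactant holds a five-membered ring. That ring links O1 to C2, C2 to N5, N5 to N7, N7 to C8 and C8 back to O1. A phenyl group stands on C2, a bromophenyl group stands on N7, and C8 bears a carbonyl oxygen. The bonds C2-O1 and N7-C8 break. In the drawn products C8-O1 rises to a double bond, and C2-N5 is drawn as a triple bond.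

One would expect the phenyl group on C2 and the bromophenyl group on N7 to stabilise the nitrile imine dipole. The forecaster judged that breaking two strong ring bonds to make a high-energy dipole would still be costly. The forecaster inferred its figure for the barrier from that cost and from the favourable entropy of splitting one molecule into two. The forecaster reasoned that loosening C2-O1 would let C2 gain triple-bond character to N5 and free O1 to form its carbonyl. It expected N7-C8 to keep some amide conjugation. So C2-O1 should be the more stretched of the two, while N7-C8 should be elongated but still partly bonded. The forecaster argued that an uphill step with both bonds stretched would have a late transition state.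

The calculation locates a saddle point with a single imaginary frequency of 324i cm-1, and the path runs in one stage. C2-O1 makes up 54% of the stretching of the two breaking bonds in the imaginary mode, and N7-C8 makes up 46% of the stretching of the two breaking bonds in the imaginary mode.

Consider the carbon-oxygen bond. The optimised structures have C2-O1 at 1.36 Å at the reactant end of the path and C2-O1 at 2.30 Å at the transition state. The forecast of 2.05 Å for C2-O1 was 0.25 Å too short.

The carbon-nitrogen bond of the ring comes next. Here the structures have N7-C8 at 1.39 Å at the reactant end of the path and N7-C8 at 1.77 Å at the transition state. The forecast of 1.75 Å for N7-C8 was 0.02 Å too short, which counts as a hit.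

How far have the bonds come? By bond order is meant the Wiberg bond order in the IAO basis, by charge the IAO charge, at B3LYP-D3(BJ)/def2-SVP. The transition state carries a bond order of 0.15 for C2-O1 at the transition state and a bond order of 0.52 for N7-C8. Beside these stand a bond order of 2.17 for C2-N5 and a bond order of 1.61 for C8-O1. C2-O1 has made 86% of its change in bond order, and N7-C8 has made 54% of its change in bond order. On average the two breaking bonds stand at 70% of their change in bond order. The blind forecast that the transition state would be late holds: the saddle point is late.

The charges can be read atom by atom. The structures carry O1 with a charge of -0.30 e at the reactant end of the path and O1 with a charge of -0.48 e at the transition state. They also carry N7 with a charge of -0.04 e at the reactant end of the path and N7 with a charge of -0.14 e at the transition state.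

What remains is the energy. Energies are given in free energy (harmonic, 1 M) at B3LYP-D3(BJ)/def2-TZVP//B3LYP-D3(BJ)/def2-SVP in the gas phase, unless something else is named, and a barrier is counted from the reactant at its lowest located minimum. For the whole step the calculation has a reaction energy of 21.2 kcal/mol in free energy (harmonic, 1 M) between the separate, relaxed molecules of the two sides at B3LYP-D3(BJ)/def2-TZVP//B3LYP-D3(BJ)/def2-SVP in the gas phase. The climb to the transition state is the remaining question. With the saddle point and the minima on both sides kept as optimised at B3LYP-D3(BJ)/def2-SVP, the barrier in free energy (harmonic, 1 M) above the reactant at its lowest located minimum in the gas phase comes to 48.0 kcal/mol at B3LYP-D3(BJ)/def2-SVP, 48.5 kcal/mol at B3LYP/6-31G(d), 54.5 kcal/mol at PBE0-D3(BJ)/def2-SVP, 53.7 kcal/mol at ωB97X-D/def2-TZVP and 45.1 kcal/mol at B3LYP-D3(BJ)/def2-TZVP. The blind forecast of 35.0 kcal/mol for the barrier in free energy (harmonic, 1 M) above the reactant at its lowest located minimum at B3LYP-D3(BJ)/def2-TZVP//B3LYP-D3(BJ)/def2-SVP in the gas phase was 10.1 kcal/mol too low. On the same geometries the more reliable ωB97M-V/def2-TZVP gives this step a reaction energy of +33.4 kcal/mol in free energy.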